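`C/[N+:4]([CH2-:9])=[CH:3]/C#N.CO[CH:2]=[CH2:8]`

Two new bonds have to be made here: C3-C8 forms and C9-C2 forms. Nothing is marked as breaking outright. The partners are `C/[N+:4]([CH2-:9])=[CH:3]/C#N` and `CO[CH:2]=[CH2:8]`. In the charged partner, N4 carries the positive charge and a methyl group, C9 is the methylene end with the negative charge, and C3 bears the cyano group. In the other partner, C2 carries the methoxy group and C8 is the unsubstituted methylene end. As the labels are drawn, the cyano-bearing carbon meets the plain end of the alkene, and the charged methylene end meets the methoxy-bearing carbon. C8-C2 drops to a single bond, and C3-N4 drops to a single bond as well. The outcome is `CO[C@H:2]1[CH2:9][N:4](C)[C@@H:3](C#N)[CH2:8]1`, a five-membered ring made of one nitrogen and four carbons, with the cyano and methoxy groups on ring carbons.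

The saddle point has the exo shape. The saddle point and the minima on both sides were optimised at B3LYP-D3(BJ)/def2-SVP, and every other level is a single point on those geometries. For somebody who only wants to know whether such a ring closure costs anything, the questions are plain. How high is the barrier? How does the number differ when the level is changed? And what does the ring closure give back in energy?

A word on conventions before the numbers: what follows is electronic energy at B3LYP-D3(BJ)/def2-SVP in the gas phase wherever nothing else is named, with each barrier counted from the separated molecules.

As for the height, with the saddle point and the minima on both sides kept as optimised at B3LYP-D3(BJ)/def2-SVP, the barrier in electronic energy above the separated molecules in the gas phase comes to 3.5 kcal/mol at B3LYP-D3(BJ)/def2-SVP, 12.2 kcal/mol at B3LYP/def2-SVP, 7.4 kcal/mol at B3LYP-D3(BJ)/def2-TZVP, 7.3 kcal/mol at M06-2X/def2-TZVP, 1.9 kcal/mol at PBE0-D3(BJ)/def2-SVP and 5.3 kcal/mol at ωB97X-D/def2-SVP.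

Next the energy of the whole step, from the two partners to the ring. At the geometry's own level the calculation gives a reaction energy of -52.8 kcal/mol in electronic energy between the separate, relaxed molecules of the two sides at B3LYP-D3(BJ)/def2-SVP in the gas phase. With the dispersion term left out one finds a reaction energy of -46.2 kcal/mol in electronic energy between the separate, relaxed molecules of the two sides at B3LYP/def2-SVP//B3LYP-D3(BJ)/def2-SVP in the gas phase. The same quantity is a reaction energy of -46.6 kcal/mol in electronic energy between the separate, relaxed molecules of the two sides at B3LYP-D3(BJ)/def2-TZVP//B3LYP-D3(BJ)/def2-SVP in the gas phase. Then there is a reaction energy of -55.5 kcal/mol in electronic energy between the separate, relaxed molecules of the two sides at M06-2X/def2-TZVP//B3LYP-D3(BJ)/def2-SVP in the gas phase. The remaining two levels yield a reaction energy of -62.3 kcal/mol in electronic energy between the separate, relaxed molecules of the two sides at PBE0-D3(BJ)/def2-SVP//B3LYP-D3(BJ)/def2-SVP in the gas phase and a reaction energy of -62.6 kcal/mol in electronic energy between the separate, relaxed molecules of the two sides at ωB97X-D/def2-SVP//B3LYP-D3(BJ)/def2-SVP in the gas phase.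

Now the shifts of the barrier against the geometry's own level, in the same order. On the dispersion term, at B3LYP-D3(BJ)/def2-SVP, in electronic energy, the D3(BJ) dispersion term lowers the barrier, counted from the separated molecules, by 8.7 kcal/mol. For the second comparison, in electronic energy in the gas phase, the change from B3LYP-D3(BJ)/def2-SVP to B3LYP-D3(BJ)/def2-TZVP//B3LYP-D3(BJ)/def2-SVP raises the barrier, counted from the separated molecules, by 4.0 kcal/mol. In electronic energy in the gas phase, the change from B3LYP-D3(BJ)/def2-SVP to M06-2X/def2-TZVP//B3LYP-D3(BJ)/def2-SVP raises the barrier, counted from the separated molecules, by 3.9 kcal/mol. In electronic energy in the gas phase, the change from B3LYP-D3(BJ)/def2-SVP to PBE0-D3(BJ)/def2-SVP//B3LYP-D3(BJ)/def2-SVP lowers the barrier, counted from the separated molecules, by 1.6 kcal/mol. In electronic energy in the gas phase, the change from B3LYP-D3(BJ)/def2-SVP to ωB97X-D/def2-SVP//B3LYP-D3(BJ)/def2-SVP raises the barrier, counted from the separated molecules, by 1.8 kcal/mol.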